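`C/[N:6]=[N+:4](\C)[N-:7]C(=O)CC#N.C[C:2]#[CH:8]>>C[N:6]1[N:4](C)[N:7](C(=O)CC#N)[C:2](C)=[CH:8]1`

`C/[N:6]=[N+:4](\C)[N-:7]C(=O)CC#N.N#CC[C:2]#[CH:8]>>C[N:6]1[N:4](C)[N:7](C(=O)CC#N)[C:2](CC#N)=[CH:8]1`

The pair shown is made of two reactions of a single class: from left to right as drawn, a 1,3-dipolar cycloaddition of an azimine to an alkyne each time.

The two reactions differ in one place: the group on C2 of the alkyne is a methyl group in the methyl member and a cyanomethyl group in the cyanomethyl member. Two molecules stand on the left-hand side of each reaction. One is the azimine, identical in both members: a chain of N6, N4 and N7, with N6 doubly bonded to N4, a formal positive charge on N4, a formal negative charge on N7, a methyl group on each of N6 and N4, and a cyanoacetyl group on N7. The other is a terminal alkyne, in which C8 carries hydrogen and C2 carries the varied group. One molecule stands on the right-hand side of each reaction: a ring of five atoms, N6, N4, N7, C2 and C8, in which neither formal charge remains. Two bonds are new in both members: N6-C8 forms and N7-C2 forms. N6-N4 drops to a single bond, and the C8-C2 triple bond of the left-hand side is drawn as a double bond on the right-hand side. No bond between two atoms is gone altogether. The varied group is attached to C2 on both sides, and so it sits directly on an atom whose bonds change. In the cyanomethyl member, a methylene carbon joins C2 to the cyano group, which lies further off from the ring atoms.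

A difference of 1.0 kcal/mol or less is too close to call; above that, the lower reaction energy is the more negative or less positive one; structures are not part of the comparison: reactants and products are the gas-phase ones in both media; a reaction energy is, for both members, the difference between the separate, relaxed molecules of the two sides, left-hand side subtracted from right-hand side; only the medium changes; the reaction energies stay electronic and at B3LYP-D3(BJ)/def2-SVP.

In the gas phase, -61.9 kcal/mol is computed as the reaction energy of the methyl member, -66.0 kcal/mol as that of the cyanomethyl member; the cyanomethyl member's reaction energy is the lower of the two, by 4.1 kcal/mol.

In a conductor-like polarizable continuum model of acetonitrile the reaction energy of the methyl member is -55.5 kcal/mol and that of the cyanomethyl member -58.9 kcal/mol: the cyanomethyl member is lower in reaction energy by 3.4 kcal/mol.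

On paper, the cyanomethyl member's reaction forwards and the methyl member's backwards add up to an exchange, whose energy is the cyanomethyl member's reaction energy less the methyl member's.

Between the gas phase and the conductor-like model of acetonitrile the shifts in reaction energy are +6.4 kcal/mol for the methyl member, +7.1 kcal/mol for the cyanomethyl member; that takes the difference from -4.1 kcal/mol to -3.4 kcal/mol: a change of 0.7 kcal/mol.

For this class the count runs over 570 pairs, which draw on 377 reactions: by size, reaction energies shift by 6.7 kcal/mol in the median and differences change by 1.4 kcal/mol; eight in ten differences change by no more than 3.1 kcal/mol; ranking is possible in the gas phase for 447 pairs: in the conductor-like model of acetonitrile the ranking comes out the same in 399, opposite in 4, too close to call in 44; this pair was itself counted.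

Looking ahead to the next pair of this class, carry the difference in the gas phase over unchanged; eight times out of ten the difference in the conductor-like model of acetonitrile lies within 3.1 kcal/mol of that; of the 447 ranked pairs the ranking survives in 399; one reaction energy alone shifts by 6.7 kcal/mol in the median, at least double the 1.4 kcal/mol of a difference; whether the continuum model is right in itself, these counts do not say.

Held against that rule, this pair's difference changes by 0.7 kcal/mol, within the rule's 3.1 kcal/mol; the ranking is the same both times: the cyanomethyl member lies lower in the gas phase and in the conductor-like model of acetonitrile.

How often such an estimate holds was counted on some computed cases of the class; for further cases it may hold less often.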